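`C[C:9]#[N+:10][C-:8](c1ccccc1)[CH:7]=[C:3](C)[CH3:5]`

Where between its two carbons does H5 stand at the saddle point of this step, and what does the passage cost?

The reaction as drawn is `C[C:9]#[N+:10][C-:8](c1ccccc1)[CH:7]=[C:3](C)[CH3:5]>>C/[CH:9]=[N:10]/[C:8](c1ccccc1)=[CH:7]\[C:3](C)=[CH2:5]`. The step drawn here, read from left to right, is a [1,6] shift of hydrogen from a methyl group, cis to the dipole on the far carbon of the vinyl group, to the nitrile carbon of a C-vinyl nitrile ylide, giving a 2-azatriene.

What do the structures hold? On the left, C9 is the nitrile carbon: it carries a methyl group and is triple-bonded to N10, which bears the formal positive charge. C8, next to N10, bears the formal negative charge and a phenyl ring. C7 joins C8 to C3 and is double-bonded to C3. C3 carries one methyl group and C5, the carbon of another methyl group, which holds H5.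

Which bonds have to change? H5-C9 forms and H5-C5 breaks. C5-C3 rises to a double bond, C7-C8 rises to a double bond, C3-C7 drops to a single bond, and C9-N10 drops from a triple to a double bond.

How far does H5 lie from each carbon at the saddle point? The optimised structure, with a single imaginary frequency of 1134i cm-1, has H5-C9 at 1.43 Å and H5-C5 at 1.31 Å at the transition state.

How far has each of these two bonds come? By bond order is meant the Wiberg bond order in the IAO basis, by charge the IAO charge, at B3LYP-D3(BJ)/def2-SVP. The bonds to H5 stand as H5-C9 with a bond order of 0.40 at the transition state and H5-C5 with a bond order of 0.53. In terms of progress, H5-C9 stands at 43% of its change in bond order, and H5-C5 stands at 44% of its change in bond order. H5-C5 and H5-C9 are about equally far along at the transition state.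

And the chain between the two carbons? Along it the calculation has C5-C3 with a bond order of 1.25 at the transition state, C3-C7 with a bond order of 1.53 and C7-C8 with a bond order of 1.26. Next to the nitrogen stands N10-C8 with a bond order of 1.35.

Does H5 change its charge in passage? It carries a charge of 0.13 e on H5 at the reactant end of the path and a charge of 0.13 e on H5 at the transition state.

Where does this place the saddle point between reactant and product? The saddle point is central, with a synchronicity of 0.99 at the transition state.

Does the path pause at an intermediate? The path runs in one stage.

How high is the passage? Here, unless the sentence names something else, read every energy as electronic energy at ωB97M-V/def2-TZVP on geometries from B3LYP-D3(BJ)/def2-SVP in the gas phase and every barrier as measured from the reactant at its lowest located minimum. The calculation arrives at a 14.2 kcal/mol barrier at ωB97M-V/def2-TZVP//B3LYP-D3(BJ)/def2-SVP in the gas phase, in electronic energy, above the reactant at its lowest located minimum.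

Where does the step end? The product `C=C(C)/C=C(\N=C\C)c1ccccc1` lies at a reaction energy of -23.3 kcal/mol at ωB97M-V/def2-TZVP//B3LYP-D3(BJ)/def2-SVP in the gas phase, in electronic energy, between the reactant and the product, each at its lowest located minimum.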